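`C/[CH:9]=[NH+:5]/[CH-:2]O.N[CH:8]=O`

Two bonds have to be made here, C2-C8 and C9-H8, and one has to go, C8-H8. The partners are `C/[CH:9]=[NH+:5]/[CH-:2]O` and `N[CH:8]=O`. In the ylide, C2 is the carbon drawn with the negative charge; it carries the hydroxyl group and is joined to N5, which is drawn with the positive charge. On the other side of N5 stands C9, drawn with a double bond to nitrogen and bearing a methyl group. The second partner is formamide, where C8 is the carbonyl carbon and H8 is the hydrogen attached to it. The product is `C[CH2:9][NH:5][CH:2](O)[C:8](N)=O`. Reading the two drawings against each other, C8 ends up attached to C2, H8 ends up on C9, and C9-N5 drops to a single bond. The amide group itself comes through untouched, as do the hydroxyl group and the methyl group.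

That leaves a chemist with some plain questions. Does all this happen in one go or is there a stop on the way? Where on the path does the transition state lie? How does the hand-over of H8 from C8 to C9 run: does the old bond let go while the new one takes hold? And how high is the climb?

Some conventions are needed to walk along the path: unless something else is named, an energy here is an electronic energy at B3LYP-D3(BJ)/def2-SVP in the gas phase, and a barrier is counted from the complex of the two partners. Also, by bond order is meant the Wiberg bond order in the IAO basis.

On the question of a stop on the way, the path runs in one stage. As for the top of the climb, the transition state comes at 50% of the stretch of the path in which the bonds change. The things to look at there are the gap between the two carbons and the place of H8 between its old and new carbon: at 50% of the stretch of the path in which the bonds change the electronic energy at B3LYP-D3(BJ)/def2-SVP in the gas phase is 16.9 kcal/mol above the complex of the two partners, with C2-C8 at 2.04 Å (bond order 0.40), C9-H8 at 1.72 Å (0.24), C8-H8 at 1.24 Å (0.66). Seen as a whole, judged by how far the bond changes have come, the transition state is early.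

The climb itself comes out as a barrier in electronic energy above the complex of the two partners at B3LYP-D3(BJ)/def2-SVP in the gas phase that comes to 16.9 kcal/mol. A second energy on the same geometries yields a barrier in electronic energy above the complex of the two partners at ωB97M-V/def2-TZVP//B3LYP-D3(BJ)/def2-SVP in the gas phase that comes to 15.3 kcal/mol.

Now the hydrogen. H8 has one bond to give up and one to take on, and the question was how these two events relate. At the top, at the transition state, C8-H8 and C9-H8 are about equally far along. Over the whole course, along the path C8-H8 and C9-H8 change together.

What remains is the product end. The points of interest there are whether H8 has settled on C9, what is left of its tie to C8, and how close C8 has drawn to C2. The calculation finds that at 95% of the stretch of the path in which the bonds change the electronic energy at B3LYP-D3(BJ)/def2-SVP in the gas phase is 30.7 kcal/mol below the complex of the two partners, with C2-C8 at 1.76 Å (bond order 0.79), C9-H8 at 1.11 Å (0.90), C8-H8 at 2.05 Å (0.03).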